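Which groups sit on or next to the reacting atoms in `O=C[C:9]([CH:1]=[CH2:2])=[CH2:8].Fc1ccc(C[CH:5]=[O:7])cc1>>O=C[C:9]1=[CH:1][CH2:2][C@H:5](Cc2ccc(F)cc2)[O:7][CH2:8]1`? C9 carries the formyl group and joins C1 to C8, and C2 and C8 are the two methylene ends of the diene. C5 is the aldehyde carbon of the second molecule; it bears O7 and a methylene group that leads on to a fluorinated benzene ring.

Which bonds must change? Two new bonds form, C2-C5 and C8-O7. C1-C9 rises to a double bond, C2-C1 and C9-C8 drop to single bonds, and C5-O7 drops to a single bond. At the transition state the reacting atoms form a ring of six atoms, with endo shape. The step drawn here, read from left to right, is a hetero-Diels-Alder reaction of a diene with a heterodienophile.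

How high should the barrier be, judged from the structures alone? The forecaster reasoned that the formyl group on C9 would make the diene a poor electron donor. The forecaster reasoned that the aldehyde carbonyl would be an electron-poor partner with a reluctant oxygen. The forecaster concluded that the two partners would be mismatched and that the mismatch should raise the barrier.

And how much energy should the step release? The forecaster reasoned that trading two pi bonds for two new single bonds should be strongly favorable. It thought that the strong carbonyl pi bond and the lost conjugation of the diene would give part of that gain back.

So what does the calculation say of the barrier? The setting, unless another is named: electronic energy, ωB97M-V/def2-TZVP//B3LYP-D3(BJ)/def2-SVP, the gas phase, with a barrier measured from the separated molecules. The calculation finds a barrier of 19.5 kcal/mol above the separated molecules, in electronic energy at ωB97M-V/def2-TZVP//B3LYP-D3(BJ)/def2-SVP in the gas phase. The blind forecast of 28.0 kcal/mol for the barrier in electronic energy above the separated molecules at ωB97M-V/def2-TZVP//B3LYP-D3(BJ)/def2-SVP in the gas phase lies 8.5 kcal/mol over the calculated value.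

What does each kind of energy make of this saddle point? Zero-point energy is the vibrational energy that a molecule retains even in its lowest state. Including it gives a barrier of 21.7 kcal/mol above the separated molecules, in electronic energy with zero-point energy at ωB97M-V/def2-TZVP//B3LYP-D3(BJ)/def2-SVP in the gas phase. At B3LYP-D3(BJ)/def2-SVP in the gas phase, electronic energy with zero-point energy in place of electronic energy raises the barrier, counted from the separated molecules, by 2.2 kcal/mol. Next in line stands a barrier of 20.6 kcal/mol above the separated molecules, in enthalpy at ωB97M-V/def2-TZVP//B3LYP-D3(BJ)/def2-SVP in the gas phase. At B3LYP-D3(BJ)/def2-SVP in the gas phase, enthalpy in place of electronic energy raises the barrier, counted from the separated molecules, by 1.1 kcal/mol. The step then shows a barrier of 36.8 kcal/mol above the separated molecules, in free energy (harmonic, 1 atm) at ωB97M-V/def2-TZVP//B3LYP-D3(BJ)/def2-SVP in the gas phase. At B3LYP-D3(BJ)/def2-SVP in the gas phase, free energy (harmonic, 1 atm) in place of electronic energy raises the barrier, counted from the separated molecules, by 17.3 kcal/mol. Treating the low modes separately yields a barrier of 36.9 kcal/mol above the separated molecules, in free energy (low modes after Grimme, 1 atm) at ωB97M-V/def2-TZVP//B3LYP-D3(BJ)/def2-SVP in the gas phase. A change of standard state yields a barrier of 34.9 kcal/mol above the separated molecules, in free energy (harmonic, 1 M) at ωB97M-V/def2-TZVP//B3LYP-D3(BJ)/def2-SVP in the gas phase. With both treatments the step has a barrier of 35.0 kcal/mol above the separated molecules, in free energy (low modes after Grimme, 1 M) at ωB97M-V/def2-TZVP//B3LYP-D3(BJ)/def2-SVP in the gas phase.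

What do other levels make of the same structures? Keeping the structures of the saddle point and of the minima on both sides as B3LYP-D3(BJ)/def2-SVP gave them, the barrier in electronic energy above the separated molecules in the gas phase is 12.6 kcal/mol at B3LYP-D3(BJ)/def2-SVP, 25.1 kcal/mol at B3LYP/6-31G(d), 14.9 kcal/mol at PBE0-D3(BJ)/def2-TZVP, 16.2 kcal/mol at ωB97X-D/def2-SVP and 19.5 kcal/mol at ωB97M-V/def2-TZVP. Set against the level of the geometries, three comparisons remain. First, from B3LYP-D3(BJ)/def2-SVP to B3LYP/6-31G(d)//B3LYP-D3(BJ)/def2-SVP the barrier, counted from the separated molecules, rises by 12.5 kcal/mol; both barriers are in electronic energy in the gas phase. Second, from B3LYP-D3(BJ)/def2-SVP to PBE0-D3(BJ)/def2-TZVP//B3LYP-D3(BJ)/def2-SVP the barrier, counted from the separated molecules, rises by 2.3 kcal/mol; both barriers are in electronic energy in the gas phase. Third, from B3LYP-D3(BJ)/def2-SVP to ωB97X-D/def2-SVP//B3LYP-D3(BJ)/def2-SVP the barrier, counted from the separated molecules, rises by 3.6 kcal/mol; both barriers are in electronic energy in the gas phase.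

Where does the step lead? The path ends with a reaction energy of -17.3 kcal/mol between the minima at the two ends of the path, in electronic energy at ωB97M-V/def2-TZVP//B3LYP-D3(BJ)/def2-SVP in the gas phase. The geometry optimisation gives a reaction energy of -16.7 kcal/mol between the minima at the two ends of the path, in electronic energy at B3LYP-D3(BJ)/def2-SVP in the gas phase. The step has a reaction energy of -32.4 kcal/mol between the separate, relaxed molecules of the two sides, in electronic energy at ωB97M-V/def2-TZVP//B3LYP-D3(BJ)/def2-SVP in the gas phase. The blind forecast of -20.0 kcal/mol for the reaction energy in electronic energy between the separate, relaxed molecules of the two sides at ωB97M-V/def2-TZVP//B3LYP-D3(BJ)/def2-SVP in the gas phase lies 12.4 kcal/mol over the calculated value.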